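Look at what is drawn here: `COC(=O)[C:1]1=[C:11](C(F)(F)F)[C@@H:5]2[C:3](=O)[O:4][C@H:2]1[CH:6]=[CH:7]2>>O=[C:3]=[O:4].COC(=O)[c:1]1[cH:2][cH:6][cH:7][cH:5][c:11]1C(F)(F)F`. Which groups sit on or next to the reacting atoms? C1 carries the ester group, and its double-bond partner C11 carries the trifluoromethyl group. C5 is joined to C11, C7 and the carbonyl carbon C3, while C2 is joined to C1, C6 and the ring oxygen O4. C3 and O4 make up the lactone bridge between C5 and C2, and C6 and C7 share a double bond. Now for the bonds that go: C5-C3 breaks and C2-O4 breaks, and the bridge leaves as carbon dioxide. The remaining six carbons form the benzene ring of `COC(=O)c1ccccc1C(F)(F)F`.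

As drawn, from left to right, this step is a retro-Diels-Alder loss of carbon dioxide from the bicyclic adduct of a 2-pyrone and an alkyne.

What would you expect from these structures? The forecaster expected the step to release energy, since a benzene ring and carbon dioxide would replace a bicyclic skeleton with two isolated double bonds. The forecaster reasoned that the fragmentation would be allowed and concerted. It thought the new ring would already be partly felt at the transition state and would lower the barrier.

So how high is the barrier? Fix the convention for every number here: the level is ωB97M-V/def2-TZVP//B3LYP-D3(BJ)/def2-SVP in the gas phase and the energies are given in electronic energy, unless something else is named; a barrier is counted from the reactant at its lowest located minimum. The calculation arrives at a barrier of 19.8 kcal/mol in electronic energy above the reactant at its lowest located minimum at ωB97M-V/def2-TZVP//B3LYP-D3(BJ)/def2-SVP in the gas phase. The blind forecast of 26.0 kcal/mol for the barrier in electronic energy above the reactant at its lowest located minimum at ωB97M-V/def2-TZVP//B3LYP-D3(BJ)/def2-SVP in the gas phase was 6.2 kcal/mol too high.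

Where does the count start? You can also start it at the end of the path itself, and that zero yields a barrier of 19.8 kcal/mol in electronic energy above the minimum at the reactant end of the path at ωB97M-V/def2-TZVP//B3LYP-D3(BJ)/def2-SVP in the gas phase.

What happens if you keep the geometries and change the method? On the geometries optimised at B3LYP-D3(BJ)/def2-SVP, the saddle point's and those of the minima on both sides, the barrier in electronic energy above the reactant at its lowest located minimum in the gas phase comes to 15.2 kcal/mol at B3LYP-D3(BJ)/def2-SVP, 14.9 kcal/mol at B3LYP/6-31G(d), 18.8 kcal/mol at PBE0-D3(BJ)/def2-SVP, 17.7 kcal/mol at PBE0-D3(BJ)/def2-TZVP and 19.8 kcal/mol at ωB97M-V/def2-TZVP. Now take the shifts one at a time. In electronic energy in the gas phase, the change from B3LYP-D3(BJ)/def2-SVP to B3LYP/6-31G(d)//B3LYP-D3(BJ)/def2-SVP moves the barrier, counted from the reactant at its lowest located minimum, by 0.3 kcal/mol, which counts as about the same. Next, in electronic energy in the gas phase, the change from B3LYP-D3(BJ)/def2-SVP to PBE0-D3(BJ)/def2-SVP//B3LYP-D3(BJ)/def2-SVP raises the barrier, counted from the reactant at its lowest located minimum, by 3.6 kcal/mol. The third comparison is this: in electronic energy in the gas phase, the change from B3LYP-D3(BJ)/def2-SVP to PBE0-D3(BJ)/def2-TZVP//B3LYP-D3(BJ)/def2-SVP raises the barrier, counted from the reactant at its lowest located minimum, by 2.5 kcal/mol.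

And where does the step lead? The step ends in a reaction energy in electronic energy between the minima at the two ends of the path at ωB97M-V/def2-TZVP//B3LYP-D3(BJ)/def2-SVP in the gas phase that comes to -49.5 kcal/mol. The same step also carries a reaction energy in electronic energy between the minima at the two ends of the path at B3LYP-D3(BJ)/def2-SVP in the gas phase that comes to -54.7 kcal/mol. Finally, the step comes with a reaction energy in electronic energy between the separate, relaxed molecules of the two sides at ωB97M-V/def2-TZVP//B3LYP-D3(BJ)/def2-SVP in the gas phase that comes to -45.0 kcal/mol. The blind forecast of -40.0 kcal/mol for the reaction energy in electronic energy between the separate, relaxed molecules of the two sides at ωB97M-V/def2-TZVP//B3LYP-D3(BJ)/def2-SVP in the gas phase was 5.0 kcal/mol too high.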